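The ring of atoms in which the bonds change can be read off the step as drawn, `C/[CH:1]=[CH:4]/[CH:5]=[CH:3]/C=O.FC[CH:6]=[O:9]>>C[C@@H:1]1[CH:4]=[CH:5][C@H:3](C=O)[O:9][C@@H:6]1CF`: at the saddle point it holds the six atoms C1, C4, C5, C3, O9 and C6. The step drawn here, read from left to right, is a hetero-Diels-Alder reaction of a diene with a heterodienophile. In the chain, C1 carries the methyl group and C3 the aldehyde group; C6, the carbonyl carbon of the second molecule, carries the fluoromethyl group. Two bonds form, C1-C6 and C3-O9. C4-C5 rises to a double bond, while C1-C4, C5-C3 and C6-O9 each drop to a single bond. The transition state is endo, with the aldehyde group on C3 s-cis to the reacting C5-C3 double bond.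

This saddle point and the minima on both sides were optimised at B3LYP-D3(BJ)/def2-SVP; every other level below is a single point on those geometries. How high is the barrier at each level, what reaction energy stands beside it, and how far does each barrier lie from the value at the geometry's own level? Here the level is B3LYP-D3(BJ)/def2-SVP in the gas phase, energies are told in electronic energy and a barrier is measured from the separated molecules, save where something else is named. The reference for every shift is a barrier of 20.8 kcal/mol at B3LYP-D3(BJ)/def2-SVP in the gas phase, in electronic energy, above the separated molecules. For the step as a whole, the calculation arrives at a -20.9 kcal/mol reaction energy at B3LYP-D3(BJ)/def2-SVP in the gas phase, in electronic energy, between the separate, relaxed molecules of the two sides.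

The next level to examine is B3LYP/6-31G(d). This single point yields a barrier of 29.5 kcal/mol at B3LYP/6-31G(d)//B3LYP-D3(BJ)/def2-SVP in the gas phase, in electronic energy, above the separated molecules. Its value for the step as a whole is a -12.3 kcal/mol reaction energy at B3LYP/6-31G(d)//B3LYP-D3(BJ)/def2-SVP in the gas phase, in electronic energy, between the separate, relaxed molecules of the two sides. Set against B3LYP-D3(BJ)/def2-SVP, B3LYP/6-31G(d)//B3LYP-D3(BJ)/def2-SVP raises the barrier, counted from the separated molecules, by 8.7 kcal/mol; both barriers are in electronic energy in the gas phase.

Another functional enters with PBE0-D3(BJ)/def2-SVP, which keeps the basis set of the geometry's own level. The saddle point then stands at a barrier of 18.6 kcal/mol at PBE0-D3(BJ)/def2-SVP//B3LYP-D3(BJ)/def2-SVP in the gas phase, in electronic energy, above the separated molecules. The two sides of the reaction are then separated by a -29.1 kcal/mol reaction energy at PBE0-D3(BJ)/def2-SVP//B3LYP-D3(BJ)/def2-SVP in the gas phase, in electronic energy, between the separate, relaxed molecules of the two sides. Set against B3LYP-D3(BJ)/def2-SVP, PBE0-D3(BJ)/def2-SVP//B3LYP-D3(BJ)/def2-SVP lowers the barrier, counted from the separated molecules, by 2.2 kcal/mol; both barriers are in electronic energy in the gas phase.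

Three levels remain, all with one functional and each with a basis set of its own. The series opens with M06-2X/6-31G(d), which yields a barrier of 21.9 kcal/mol at M06-2X/6-31G(d)//B3LYP-D3(BJ)/def2-SVP in the gas phase, in electronic energy, above the separated molecules. Beside that barrier stands a -29.4 kcal/mol reaction energy at M06-2X/6-31G(d)//B3LYP-D3(BJ)/def2-SVP in the gas phase, in electronic energy, between the separate, relaxed molecules of the two sides. Set against B3LYP-D3(BJ)/def2-SVP, M06-2X/6-31G(d)//B3LYP-D3(BJ)/def2-SVP raises the barrier, counted from the separated molecules, by 1.1 kcal/mol; both barriers are in electronic energy in the gas phase.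

What does the next basis set give, at M06-2X/6-311+G(d,p)? This single point has a barrier of 25.1 kcal/mol at M06-2X/6-311+G(d,p)//B3LYP-D3(BJ)/def2-SVP in the gas phase, in electronic energy, above the separated molecules. The step as a whole comes to a -24.9 kcal/mol reaction energy at M06-2X/6-311+G(d,p)//B3LYP-D3(BJ)/def2-SVP in the gas phase, in electronic energy, between the separate, relaxed molecules of the two sides. Set against B3LYP-D3(BJ)/def2-SVP, M06-2X/6-311+G(d,p)//B3LYP-D3(BJ)/def2-SVP raises the barrier, counted from the separated molecules, by 4.3 kcal/mol; both barriers are in electronic energy in the gas phase.

The series closes with M06-2X/def2-TZVP, on the same saddle point and the same minima. Here the calculation arrives at a barrier of 26.9 kcal/mol at M06-2X/def2-TZVP//B3LYP-D3(BJ)/def2-SVP in the gas phase, in electronic energy, above the separated molecules. For the two sides of the step, this level has a -23.5 kcal/mol reaction energy at M06-2X/def2-TZVP//B3LYP-D3(BJ)/def2-SVP in the gas phase, in electronic energy, between the separate, relaxed molecules of the two sides. Set against B3LYP-D3(BJ)/def2-SVP, M06-2X/def2-TZVP//B3LYP-D3(BJ)/def2-SVP raises the barrier, counted from the separated molecules, by 6.1 kcal/mol; both barriers are in electronic energy in the gas phase.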